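On seeing `N#CC[C:5](CC#N)=[C:4]=O.C[C:7]#[CH:9]>>C[C:7]1=[CH:9][C:5](CC#N)(CC#N)[C:4]1=O`, the forecaster thought that the central ketene carbon C4 would be the electrophilic site and would take the first bond. The step drawn here, read from left to right, is a [2+2] cycloaddition of a ketene with an alkyne to a cyclobutenone. Partner A is `N#CC[C:5](=[C:4]=O)CC#N`, which bears C4 and C5, and partner B is `[CH:9]#[C:7]C`, which bears C7 and C9.

In the drawing, C4 carries the oxygen, C5 carries the two cyanomethyl groups, C7 carries the methyl group and C9 carries a hydrogen. C4-C7 and C5-C9 are the two new bonds, and with them a four-membered ring closes.

The forecaster reasoned that both bonds would form in one event, with C5-C9 lagging well behind C4-C7. The two cyanomethyl groups on C5 should draw electron density away and make the ketene a stronger electrophile, which should help C4-C7 along. Those same groups should also work against the late closure of C5-C9. At the saddle point, C4-C7 was expected to be fairly advanced and C5-C9 was expected to be still long. The forecaster argued that joining the methyl-bearing C7 to C4 would leave developing positive character on the less stabilised C9, and that this would cost energy. An alkyne should also be a poorer partner than an alkene for a ketene because its linear triple bond would have to distort considerably. The forecaster concluded that these costs would feed into its figure for the barrier. The forecaster judged that the transition state would be central overall, with the first bond late and the second bond early.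

Now to the optimised structure. The saddle point has a single imaginary frequency of 178i cm-1. The geometry there has C5-C9 measuring 2.58 Å at the transition state, and the forecast of 2.45 Å for C5-C9 was 0.13 Å too short, which counts as a hit. The same structure also has C4-C7 measuring 1.67 Å, and the forecast of 1.85 Å for C4-C7 was 0.18 Å too long. For comparison, the finished ring has C5-C9 measuring 1.53 Å at the product end of the path and C4-C7 measuring 1.50 Å.

How far has the bonding come at the saddle point? By bond order is meant the Wiberg bond order in the IAO basis, by charge the IAO charge, at B3LYP-D3(BJ)/def2-SVP. The new bonds show a bond order of 0.64 for C4-C7 at the transition state and a bond order of 0.24 for C5-C9. The bonds inside the partners carry a bond order of 1.37 for C5-C4 and a bond order of 2.18 for C7-C9. C4-C7 has covered 63% of the way to its product bond order, while C5-C9 has covered 25% of the way to its product bond order. On average the two forming bonds stand at 44% of their change in bond order, and the blind forecast that the transition state would be central holds: this is a central transition state.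

Now the cost of getting there. Energies are given in electronic energy at ωB97M-V/def2-TZVP//B3LYP-D3(BJ)/def2-SVP in the gas phase, unless something else is named, and a barrier is counted from the complex of the two partners. The frontier orbitals come first, with the calculation placing the LUMO of partner A at -2.2 eV at B3LYP-D3(BJ)/def2-SVP and the HOMO of partner B at -7.3 eV at B3LYP-D3(BJ)/def2-SVP. The gap from the HOMO of partner A to the LUMO of partner B at B3LYP-D3(BJ)/def2-SVP, 8.7 eV, is larger than the gap from the HOMO of partner B to the LUMO of partner A at B3LYP-D3(BJ)/def2-SVP, 5.1 eV. Splitting the climb into its parts, the 34.0 kcal/mol of electronic energy to distort partner A, the 10.6 kcal/mol of electronic energy to distort partner B and the electronic interaction energy of -25.9 kcal/mol between them add up to the barrier of 18.7 kcal/mol in electronic energy above the separated molecules at B3LYP-D3(BJ)/def2-SVP in the gas phase. Past the saddle point lies a reaction energy of -40.2 kcal/mol in electronic energy between the minima at the two ends of the path at ωB97M-V/def2-TZVP//B3LYP-D3(BJ)/def2-SVP in the gas phase. The climb to the saddle point comes out as a 29.9 kcal/mol barrier in electronic energy above the complex of the two partners at ωB97M-V/def2-TZVP//B3LYP-D3(BJ)/def2-SVP in the gas phase. The blind forecast of 31.0 kcal/mol for the barrier in electronic energy above the complex of the two partners at ωB97M-V/def2-TZVP//B3LYP-D3(BJ)/def2-SVP in the gas phase was 1.1 kcal/mol too high, which counts as a hit.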